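`O=C1CC[N+:7](=[CH2:4])[N-:2]1.CCC[CH:1]=[CH2:9]>>CCC[C@H:1]1[CH2:4][N:7]2CCC(=O)[N:2]2[CH2:9]1`

`O=C1CC[N+:7](=[CH2:4])[N-:2]1.CN(C)C(=O)[CH:1]=[CH2:9]>>CN(C)C(=O)[C@@H:1]1[CH2:4][N:7]2CCC(=O)[N:2]2[CH2:9]1`

The two reactions drawn here belong to one class: read from left to right, each is a 1,3-dipolar cycloaddition of an azomethine imine to an alkene.

The propyl member and the dimethylcarbamoyl member share one azomethine imine, a cyclic hydrazide whose five-membered ring holds two adjacent nitrogens, a carbonyl group and two methylene groups. In this molecule N2 carries the formal negative charge and is bonded to the carbonyl carbon, while N7 carries the formal positive charge and is joined by a double bond to the exocyclic methylene carbon C4. Each alkene has a terminal methylene carbon, C9, doubly bonded to C1, which carries one hydrogen and one substituent. In both reactions two bonds form, C4-C1 and N2-C9, and no bond breaks; C4-N7 drops to a single bond, and C1-C9 drops to a single bond. The one group that is changed stands on C1, an atom that gains a bond: the propyl member has an unbranched chain of three carbons there, and the dimethylcarbamoyl member has a carbonyl carbon that bears a dimethylamino nitrogen. Each product is a bicyclic compound of two five-membered rings that share their nitrogen-nitrogen bond. In the newly closed ring, C1 is a stereocentre that keeps the changed group, and C4 and C9 are methylene carbons.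

Gaps of 1.0 kcal/mol or less are left uncalled; a barrier means, for both members, the height above the separated molecules; the numbers compared are electronic energies in the gas phase; the geometries come from B3LYP-D3(BJ)/def2-SVP for both levels. Each member's transition state is the endo one; the exo paths are not compared here. The barriers at M06-2X/def2-TZVP are 12.9 kcal/mol for the propyl member and 3.8 kcal/mol for the dimethylcarbamoyl member: the dimethylcarbamoyl member has the lower barrier, by 9.1 kcal/mol. At ωB97M-V/def2-TZVP the barrier is 11.9 kcal/mol for the propyl member and 2.8 kcal/mol for the dimethylcarbamoyl member: the dimethylcarbamoyl member has the lower barrier, by 9.1 kcal/mol. From M06-2X/def2-TZVP to ωB97M-V/def2-TZVP the propyl member's barrier moves by -1.0 kcal/mol and the dimethylcarbamoyl member's by -1.0 kcal/mol: taken as the dimethylcarbamoyl member's barrier less the propyl member's, the gap is -9.1 kcal/mol before the change and after, the same to the tenth. Over 242 counted pairs, made of 267 reactions of this class, a single barrier moves by a median of 0.7 kcal/mol, the gap of a pair by a median of 0.2 kcal/mol, signs left aside; eight of ten gaps stay within 0.4 kcal/mol; the order that is called at M06-2X/def2-TZVP, in 189 pairs, stands at ωB97M-V/def2-TZVP in 182, is turned round in none and is too close to call in 7; this pair is among those counted. Turning to a further pair of the class, take the gap at M06-2X/def2-TZVP as the estimate of the gap at ωB97M-V/def2-TZVP, usually to within 0.4 kcal/mol; a barrier by itself moves by 0.7 kcal/mol in the median, at least twice as far as a gap (0.2 kcal/mol); what is counted is what the change of level does to a pair's gap, not the error of either level. Worked on this pair: a move of 0.0 kcal/mol, within the allowance of 0.4 kcal/mol; and the order stands: the lower barrier is the dimethylcarbamoyl member's at M06-2X/def2-TZVP and at ωB97M-V/def2-TZVP.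

How often such an estimate holds was counted on some computed cases of the class; for further cases it may hold less often.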